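Faced with `C[C@H:7]1[C:5](=O)[CH:3]=[C:2]1c1ccc(C(F)(F)F)cc1>>C/[CH:7]=[C:2](\c1ccc(C(F)(F)F)cc1)[CH:3]=[C:5]=O`, the forecaster thought that the cost of this step would sit in stretching C5-C7 while the pi system reorganized.

Note to self: keep what the drawing gives apart from the guesses and the numbers, so the drawing comes next. The left side is a four-membered ring built from C2, C3, C5 and C7. C5 is the carbonyl carbon and carries the ring's oxygen. C7 is the saturated ring carbon, with a methyl group and one hydrogen on it. C3 bears one hydrogen and is double-bonded to C2. C2 carries a benzene ring with a trifluoromethyl group para to the point of attachment. The right side has lost the four-membered ring: a chain runs from the methyl group through C7, C2 and C3 to C5, which keeps its oxygen. Going through it bond by bond, C5-C7 breaks, C2-C7 rises to a double bond, C3-C2 drops to a single bond and C5-C3 rises to a double bond. So C5 ends up with double bonds to both C3 and its oxygen, a cumulated ketene linkage. The aryl group stays on C2 and the methyl group stays on C7. No atom leaves and none joins, so both sides have the same formula.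

As drawn, from left to right, this step is an electrocyclic ring opening of a cyclobutenone to a vinylketene.

The forecaster reasoned that the step would be a pure reorganization of the ring into an open conjugated chain. It thought that the breaking bond would be stretched well beyond a normal single bond at the saddle point. It judged that the two ends of that bond would still be short of full separation. The forecaster expected the methyl group on the breaking carbon to lower the barrier somewhat compared with the bare ring. The forecaster expected the aryl group on C2 to conjugate with the new diene and with the ketene. It thought that this conjugation would stabilize the open product and would help the delocalizing transition state to a lesser extent. It reasoned that the transition state should sit roughly midway along the path. The forecaster concluded with three guesses: a figure for the free energy barrier, a figure for the C5-C7 distance at the saddle point, and a central transition state.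

Now the calculation. Energies here come with one convention: barriers are counted from the reactant at its lowest located minimum; unless something else is named they are given in free energy (harmonic, 1 atm), in the gas phase, at ωB97M-V/def2-TZVP//B3LYP-D3(BJ)/def2-SVP.

What does a continuum medium do to the climb? For the weakly polar case, going from the gas phase to a conductor-like polarizable continuum model of toluene at B3LYP-D3(BJ)/def2-SVP, in electronic energy, raises the barrier, counted from the reactant at its lowest located minimum, by 1.1 kcal/mol. With the other model of that medium, going from the gas phase to the SMD (solvation model based on density) continuum model of toluene at B3LYP-D3(BJ)/def2-SVP, in electronic energy, raises the barrier, counted from the reactant at its lowest located minimum, by 1.5 kcal/mol. For the second medium, going from the gas phase to a conductor-like polarizable continuum model of acetonitrile at B3LYP-D3(BJ)/def2-SVP, in electronic energy, raises the barrier, counted from the reactant at its lowest located minimum, by 2.1 kcal/mol. The other model of it gives this: going from the gas phase to the SMD (solvation model based on density) continuum model of acetonitrile at B3LYP-D3(BJ)/def2-SVP, in electronic energy, raises the barrier, counted from the reactant at its lowest located minimum, by 2.4 kcal/mol.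

Now the height of the climb itself, across five levels. On the geometries optimised at B3LYP-D3(BJ)/def2-SVP, the saddle point's and those of the minima on both sides, the barrier in free energy (harmonic, 1 atm) above the reactant at its lowest located minimum in the gas phase comes to 23.3 kcal/mol at B3LYP-D3(BJ)/def2-SVP, 25.2 kcal/mol at M06-2X/def2-TZVP, 25.8 kcal/mol at PBE0-D3(BJ)/def2-SVP, 27.2 kcal/mol at ωB97X-D/6-311+G(d,p) and 26.1 kcal/mol at ωB97M-V/def2-TZVP. The blind forecast of 27.0 kcal/mol for the barrier in free energy (harmonic, 1 atm) above the reactant at its lowest located minimum at ωB97M-V/def2-TZVP//B3LYP-D3(BJ)/def2-SVP in the gas phase came out 0.9 kcal/mol too high, which counts as a hit.

For the balance of the whole step, the calculation has a reaction energy of -0.6 kcal/mol in free energy (harmonic, 1 atm) between the separate, relaxed molecules of the two sides at ωB97M-V/def2-TZVP//B3LYP-D3(BJ)/def2-SVP in the gas phase.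

Next the shape of the path. The path runs in one stage, and the saddle point on it has a single imaginary frequency of 577i cm-1.

Then the geometry of the breaking bond. The optimised ring starts with C5-C7 at 1.57 Å at the reactant end of the path, and the saddle point has C5-C7 at 2.09 Å at the transition state. The forecast of 2.10 Å for C5-C7 came out 0.01 Å too long, which counts as a hit.

That leaves the question of how far the bonds have come. Here the bond orders are of Wiberg's kind, in the IAO basis and the charges are IAO charges, at B3LYP-D3(BJ)/def2-SVP. The breaking bond shows a C5-C7 bond order of 0.43 at the transition state. Around the rest of the ring stand a C5-C3 bond order of 1.35, a C2-C7 bond order of 1.29 and a C3-C2 bond order of 1.35. For the carbonyl carbon the optimised structures have 0.37 e on C5 at the reactant end of the path and 0.39 e on C5 at the transition state. For the saturated ring carbon they have -0.15 e on C7 at the reactant end of the path and -0.20 e on C7 at the transition state. C5-C7 stands at 56% of its change in bond order. The blind forecast that the transition state would be central holds: the transition state is central.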